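Two new bonds have to be made in `C[C:7]#[N+:9][S-:1].CS[CH:8]=[CH2:3]>>CS[C@@H:8]1[S:1][N:9]=[C:7](C)[CH2:3]1`: C7-C3 forms between the nitrile carbon and the methylene end of the alkene, and S1-C8 forms between the terminal sulfur and the alkene carbon that carries the methylthio group. Two other bonds change in the drawing: C3-C8 drops to a single bond, and C7-N9 goes from a triple to a double bond.

Each side can be read on its own. In `C[C:7]#[N+:9][S-:1]`, C7 bears a methyl group and is triply bonded to N9, which carries the formal positive charge; N9 is also bonded to S1, which carries the formal negative charge. In `CS[CH:8]=[CH2:3]`, C8 is doubly bonded to C3, holds one hydrogen and bears the methylthio group, while C3 is a plain methylene end. The sulfur of that methylthio group is a different atom from S1 and stands outside the ring to come.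

The new bonds join the ends of the chain S1, N9, C7 to the two alkene carbons. The product `CS[C@H:8]1[CH2:3][C:7](C)=[N:9][S:1]1` holds a five-membered ring. Read around, that ring runs S1, N9, C7, C3, C8 and back to S1. C7 keeps its methyl group, C8 keeps its methylthio group, and the formal charges on N9 and S1 are gone.

The step drawn here, read from left to right, is a 1,3-dipolar cycloaddition of a nitrile sulfide to an alkene.

What follows is electronic energy at B3LYP-D3(BJ)/def2-SVP in the gas phase wherever nothing else is named, with each barrier counted from the complex of the two partners. The bond orders are of Wiberg's kind, in the IAO basis.

Where does the transition state lie? The transition state comes at 25% of the stretch of the path in which the bonds change. Judged by how far the bond changes have come, the transition state is early. The path runs in one stage.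

The atoms to look at are C7 and C3 in the one pair and S1 and C8 in the other. In the calculation, 25% into the stretch of the path in which the bonds change, the electronic energy at B3LYP-D3(BJ)/def2-SVP in the gas phase stands at 11.7 kcal/mol above the complex of the two partners; C7-C3 is 2.17 Å long (bond order 0.31), S1-C8 is 3.01 Å long (0.19).

How high is the barrier of this step? The calculation assigns the step a barrier of 11.7 kcal/mol in electronic energy above the complex of the two partners at B3LYP-D3(BJ)/def2-SVP in the gas phase. Beside it stands a barrier of 15.6 kcal/mol in electronic energy above the complex of the two partners at ωB97M-V/def2-TZVP//B3LYP-D3(BJ)/def2-SVP in the gas phase.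

What lengths and bond orders do C7-C3 and S1-C8 have past the transition state? Computed along the path, 76% into the stretch of the path in which the bonds change, the electronic energy at B3LYP-D3(BJ)/def2-SVP in the gas phase stands at 13.9 kcal/mol below the complex of the two partners; C7-C3 is 1.55 Å long (bond order 0.94), S1-C8 is 2.43 Å long (0.68). At 76% of that stretch the path is not yet at its end: the energy there lies 20.2 kcal/mol above the minimum at the product end of the path. The step comes out with a -34.1 kcal/mol reaction energy in electronic energy between the minima at the two ends of the path at B3LYP-D3(BJ)/def2-SVP in the gas phase. On the same geometries the more reliable ωB97M-V/def2-TZVP gives this step a reaction energy of -42.9 kcal/mol.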